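I start with what is drawn. `FC(F)[C:2]#[N+:3][S-:1].CO/[CH:6]=[CH:4]/C=O>>CO[C@H:6]1[C:2](C(F)F)=[N:3][S:1][C@@H:4]1C=O`

On the left stands `FC(F)[C:2]#[N+:3][S-:1]`. C2 carries the difluoromethyl group and is triply bonded to N3. N3 has a formal positive charge. S1 sits at the far end of the chain and has a formal negative charge. The other partner is `CO/[CH:6]=[CH:4]/C=O`. C6 carries the methoxy group, C4 carries the aldehyde group, and the two are joined by a double bond.

Now the right side, `CO[C@H:6]1[C:2](C(F)F)=[N:3][S:1][C@@H:4]1C=O`. It is drawn with a five-membered ring. I walk round that ring: S1, N3, C2, C6, C4, and back to S1. C2 still carries the difluoromethyl group. The methoxy carbon C6 is now bonded to C2, and the aldehyde carbon C4 is now bonded to S1. The drawing also gives defined stereocentres at C6 and C4.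

That fixes the bookkeeping. Two bonds form: C2-C6 and S1-C4. C6-C4 drops to a single bond. C2-N3 is drawn triple on the left and double on the right.

The step drawn here, read from left to right, is a 1,3-dipolar cycloaddition of a nitrile sulfide to an alkene.

I write down what is open. Where on the path does the transition state lie? How high is it? Do C2-C6 and S1-C4 change together or one after the other? I need two conventions for the answers.

Barriers are counted from the complex of the two partners; unless something else is named they are given in electronic energy, in the gas phase, at B3LYP-D3(BJ)/def2-SVP. Also, by bond order is meant the Wiberg bond order in the IAO basis.

I follow the path from the reactant end. The place to look is the top of the climb, and the atoms to watch there are the two pairs that end up bonded, C2 with C6 and S1 with C4. The transition state lies at 31% of the stretch of the path in which the bonds change. There, at 31% of the stretch of the path in which the bonds change the electronic energy at B3LYP-D3(BJ)/def2-SVP in the gas phase is 11.4 kcal/mol above the complex of the two partners, with C2-C6 at 2.08 Å (bond order 0.36), S1-C4 at 2.82 Å (0.21).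

I want the height of that saddle point at both levels, side by side. The calculation gives an 11.4 kcal/mol barrier in electronic energy above the complex of the two partners at B3LYP-D3(BJ)/def2-SVP in the gas phase. Beside it stands a 13.9 kcal/mol barrier in electronic energy above the complex of the two partners at ωB97M-V/def2-TZVP//B3LYP-D3(BJ)/def2-SVP in the gas phase.

How does this structure sit between the two ends? Judged by how far the bond changes have come, the transition state is early. And the two new bonds, compared at this point? At the transition state, S1-C4 is less advanced than C2-C6.

That leaves my third question, the one on their order. I take the whole stretch now, and the profile of the change comes next. Along the path the bonds change in one stage. C2-C6 reaches half of its change at 38% of the stretch of the path in which the bonds change. S1-C4 reaches half of its change at 53% of that stretch.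

I walk on beyond the saddle point. The two distances to watch are still C2-C6 and S1-C4, the pairs that close the ring. Then at 75% of the stretch of the path in which the bonds change the electronic energy at B3LYP-D3(BJ)/def2-SVP in the gas phase is 8.2 kcal/mol below the complex of the two partners, with C2-C6 at 1.57 Å (bond order 0.90), S1-C4 at 2.41 Å (0.66).

The point at 75% of that stretch is not the path's end: its energy stands 21.4 kcal/mol above the minimum at the product end of the path. The step has a reaction energy of -29.6 kcal/mol in electronic energy between the minima at the two ends of the path at B3LYP-D3(BJ)/def2-SVP in the gas phase. B3LYP-D3(BJ)/def2-SVP puts this step's reaction energy too high: on the same geometries ωB97M-V/def2-TZVP gives -41.5 kcal/mol.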